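`[CH2:3]=[S+:4][O-:1].C[C:8]#[C:7]C(F)(F)F`

Notes to self on this one. The ring to keep an eye on has five atoms, C3, S4, O1, C8 and C7, and the reaction as drawn is `[CH2:3]=[S+:4][O-:1].C[C:8]#[C:7]C(F)(F)F>>C[C:8]1=[C:7](C(F)(F)F)[CH2:3][S:4][O:1]1`. On the left, `[CH2:3]=[S+:4][O-:1]` has a methylene end, C3, double-bonded to S4; S4 bears the formal plus charge, and O1, single-bonded to S4, bears the formal minus charge. Its partner `C[C:8]#[C:7]C(F)(F)F` has C8 and C7 joined by a triple bond, with a methyl group on C8 and a trifluoromethyl group on C7. On the right, `C[C:8]1=[C:7](C(F)(F)F)[CH2:3][S:4][O:1]1` is a single ring. Going round it: C3 to S4, S4 to O1, O1 to C8, C8 to C7, C7 back to C3.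

Two bonds form: C3-C7 joins the methylene end to the carbon with the trifluoromethyl group, and O1-C8 joins the oxygen to the carbon with the methyl group. C3-S4 drops to a single bond. C7-C8 is drawn triple on the left and double on the right. S4-O1 is drawn single on both sides. The drawn product carries no formal charges.

The step drawn here, read from left to right, is a 1,3-dipolar cycloaddition of a sulfine (a thiocarbonyl oxide) to an alkyne.

Ground rules for these notes come next. The level is B3LYP-D3(BJ)/def2-SVP in the gas phase and the energies are given in electronic energy, unless something else is named; a barrier is counted from the complex of the two partners. By bond order is meant the Wiberg bond order in the IAO basis, by charge the IAO charge.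

The atoms to look at along the path are the two pairs that must bond, C3 with C7 and O1 with C8. 4% into the stretch of the path in which the bonds change, the electronic energy at B3LYP-D3(BJ)/def2-SVP in the gas phase stands at 9.0 kcal/mol above the complex of the two partners; C3-C7 is 2.62 Å long (bond order 0.07), O1-C8 is 2.54 Å long (0.06). The path has a single stage.

Where does the transition state lie? The transition state lies at 36% of the stretch of the path in which the bonds change. Judged by how far the bond changes have come, the transition state is early.

How high is the climb to it? The calculation gives a barrier of 16.1 kcal/mol in electronic energy above the complex of the two partners at B3LYP-D3(BJ)/def2-SVP in the gas phase. Beside it stands a barrier of 23.0 kcal/mol in electronic energy above the complex of the two partners at ωB97M-V/def2-TZVP//B3LYP-D3(BJ)/def2-SVP in the gas phase.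

And how long are the two new bonds at that point? 36% into the stretch of the path in which the bonds change, the electronic energy at B3LYP-D3(BJ)/def2-SVP in the gas phase stands at 16.1 kcal/mol above the complex of the two partners; C3-C7 is 2.17 Å long (bond order 0.35), O1-C8 is 2.27 Å long (0.25).

Then C3-C7 and O1-C8 once more. 99% into that stretch the energy stands at -43.7 kcal/mol; C3-C7 is 1.55 Å long (bond order 0.98), O1-C8 is 1.44 Å long (1.01). At 99% of that stretch the path is not yet at its end: the energy there lies 18.4 kcal/mol above the minimum at the product end of the path. The step comes out with a reaction energy of -62.1 kcal/mol in electronic energy between the minima at the two ends of the path at B3LYP-D3(BJ)/def2-SVP in the gas phase. The def2-SVP basis is too small for the bonds of oxidised sulfur. On the same geometries the more reliable ωB97M-V/def2-TZVP gives this step a reaction energy of -52.3 kcal/mol.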